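The forecaster saw the structures, the bonds that change, the level, the medium and the question asked. It saw no number of the calculation: no energy, no length, no charge.

What do the structures say? The step as drawn is `CC[CH:3]=[N+:7]=[N-:6].FC(F)[C:5]#[CH:2]>>CC[C@H:3]1[N:7]=[N:6][CH:2]=[C:5]1C(F)F`. 

The step drawn here, read from left to right, is a 1,3-dipolar cycloaddition of a diazo compound to an alkyne.

Partner A is `CC[CH:3]=[N+:7]=[N-:6]`, which bears C3, N6 and N7, and partner B is `[CH:2]#[C:5]C(F)F`, which bears C2 and C5. C3 carries the ethyl group, and N7 stands between C3 and N6. C5 carries the difluoromethyl group, and C2 is the terminal carbon of the triple bond. Two bonds form, C3-C5 and N6-C2, and a ring of five atoms closes, with N7 and N6 as neighbours in it. C3-N7 drops to a single bond. C5-C2 is drawn triple on the left and double on the right.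

How high should the climb be? The forecaster reasoned that the ethyl group would make C3 more nucleophilic, and that the difluoromethyl group would pull electron density from the alkyne and lower its empty orbital. The forecaster argued that this orbital would have its larger coefficient on the terminal carbon C2. It concluded that joining C3 to C5 would be the less favored sense of addition, and that this would also bring the two substituents close together. It expected a barrier above that of an ideally matched addition.

How long should the forming bonds be at the saddle point? The forecaster reasoned that the nucleophilic C3 would drive its bond to C5, and that N6 would be a weaker partner held back by the mismatch of coefficients. It expected C3-C5 to be the shorter of the two, and N6-C2 to stay the longer.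

Where on the path should the saddle point lie? The forecaster judged that both new bonds would still be long and that the alkyne would be bent only slightly. It assumed that a strongly exothermic ring closure would lie behind the saddle point. It concluded that the transition state would be central.

Now the calculation, and first the carbon-carbon contact. The optimised saddle point has C3-C5 at 2.28 Å at the transition state. The forecast of 2.25 Å for C3-C5 proved 0.03 Å too short, which counts as a hit.

What of the nitrogen-carbon contact? The other new bond comes out with N6-C2 at 2.35 Å. The forecast of 2.50 Å for N6-C2 proved 0.15 Å too long, which counts as a hit. The closed ring, for comparison, carries C3-C5 at 1.50 Å at the product end of the path and N6-C2 at 1.43 Å.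

How far have the bonds come at that point? By bond order is meant the Wiberg bond order in the IAO basis, by charge the IAO charge, at B3LYP-D3(BJ)/def2-SVP. In the calculation, the bond order of C3-C5 at the transition state, 0.27, and that of N6-C2, 0.25, are about the same. Among the bonds already present the structure has C3-N7 with a bond order of 1.33 at the transition state, C5-C2 with a bond order of 2.58 and N7-N6 with a bond order of 2.29. Along the path the bonds change in one stage. The two forming bonds have made 24% of their change in bond order on average at the transition state. The blind forecast that the transition state would be central does not hold: the transition state is early.

Which way does charge move between the two molecules? Partner A has given up 0.16 e of charge at the transition state, and partner B has taken up 0.16 e of charge at the transition state. The frontier orbitals stand beside this: the gap from the HOMO of partner A to the LUMO of partner B at B3LYP-D3(BJ)/def2-SVP, 5.5 eV, is smaller than the gap from the HOMO of partner B to the LUMO of partner A at B3LYP-D3(BJ)/def2-SVP, 7.3 eV.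

What does it cost to bring the two partners into this geometry? What follows is electronic energy at ωB97M-V/def2-TZVP on geometries from B3LYP-D3(BJ)/def2-SVP in the gas phase, with each barrier counted from the separated molecules, wherever nothing else is named. The bent partners come first, at their own level: the electronic distortion energy of partner A at B3LYP-D3(BJ)/def2-SVP in the gas phase, 13.6 kcal/mol, is larger than that of partner B, 9.2 kcal/mol. The 13.6 kcal/mol of electronic energy to distort partner A, the 9.2 kcal/mol of electronic energy to distort partner B and the electronic interaction energy of -17.6 kcal/mol between them add up to the barrier of 5.2 kcal/mol in electronic energy above the separated molecules at B3LYP-D3(BJ)/def2-SVP in the gas phase.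

What does the whole step deliver? The calculation assigns it a -63.4 kcal/mol reaction energy in electronic energy between the separate, relaxed molecules of the two sides at ωB97M-V/def2-TZVP//B3LYP-D3(BJ)/def2-SVP in the gas phase.

How high, then, is the barrier? On the geometries optimised at B3LYP-D3(BJ)/def2-SVP, the saddle point's and those of the minima on both sides, the barrier in electronic energy above the separated molecules in the gas phase comes to 5.2 kcal/mol at B3LYP-D3(BJ)/def2-SVP, 10.0 kcal/mol at M06-2X/def2-TZVP, 4.5 kcal/mol at PBE0-D3(BJ)/def2-SVP, 9.1 kcal/mol at ωB97X-D/6-311+G(d,p) and 9.1 kcal/mol at ωB97M-V/def2-TZVP. The blind forecast of 17.0 kcal/mol for the barrier in electronic energy above the separated molecules at ωB97M-V/def2-TZVP//B3LYP-D3(BJ)/def2-SVP in the gas phase proved 7.9 kcal/mol too high.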